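Which groups sit at the reacting atoms of `C[C:3](=[C:6]=N)[NH:9]O.O=[C:2]=[NH:1]>>[H]/N=[C:6]([C:2](=O)[NH2:1])/[C:3](C)=[N:9]/O`, and which bonds change? In this step, as in every member of its class, a carbon-carbon bond forms, a hydrogen-nitrogen bond forms, a hydrogen-nitrogen bond breaks, a carbon-nitrogen single bond becomes a double bond, a carbon-carbon double bond becomes a single bond and a carbon-nitrogen double bond becomes a single bond; the members are steps that start from two molecules, all from a public data set and recomputed here. In the steps of one class the same bonds change and the same ones share an atom; the members have at most 10 non-hydrogen atoms.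

What does each reacting atom bear in `C[C:3](=[C:6]=N)[NH:9]O`? C3 carries a methyl group, has a double bond to C6 and a single bond to N9. C6 stands in a cumulated chain: beyond C3 it has a double bond to a terminal imine nitrogen that bears one hydrogen. N9 bears a hydroxyl group and H9.

What is `[NH:1]=[C:2]=O`? It is isocyanic acid: C2 lies between N1 and a terminal oxygen, with a double bond to each, and N1 bears one hydrogen.

Which bonds change between these atoms? C2 and C6 join in the new bond C2-C6. N9-H9 breaks and N1-H9 forms. C6-C3 drops to a single bond, C3-N9 rises to a double bond, and C2-N1 drops to a single bond. At the saddle point the reacting atoms form a ring of six atoms.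

What is new in `[H]/N=[C:6]([C:2]([NH2:1])=O)/[C:3](C)=[N:9]/O`? An amide group stands on C6, with N1 now bearing two hydrogens, and C3 is now an oxime carbon, with N9 bearing its hydroxyl group alone.

Geometries from B3LYP-D3(BJ)/def2-SVP; on them electronic energies in the gas phase, barriers from the separated molecules. 8.8 kcal/mol at B3LYP-D3(BJ)/def2-SVP, 17.5 kcal/mol at ωB97M-V/def2-TZVP: this step's barrier moves by +8.7 kcal/mol between the two. Eight of ten of the 34 steps of its class computed alike show a move between +6.6 kcal/mol and +9.2 kcal/mol, with a median of +8.2 kcal/mol: this step lies inside that span. In eight of ten or more of these steps the class's median, added to the barrier at B3LYP-D3(BJ)/def2-SVP, gave the barrier at ωB97M-V/def2-TZVP to within 1.6 kcal/mol: on a next step of the class computed alike allow for that much. If nothing is added, this step's barrier at B3LYP-D3(BJ)/def2-SVP is 8.7 kcal/mol off the one at ωB97M-V/def2-TZVP; with the median added the sum reads 17.0 kcal/mol and misses by 0.5 kcal/mol: within the allowance. This step is one of the 34 steps counted.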